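Let us start with what is drawn on the board. The reactant is `CCO[C@@H:2]([CH:5]=[CH2:4])[O:1][C:7]#[N:6]`. C2 is the busy carbon: it bears an ethoxy group, the vinyl group made of C5 and C4, and the oxygen O1. O1 in turn carries the cyano group, C7 triply bonded to N6. The product is `CCO/[CH:2]=[CH:5]\[CH2:4][N:6]=[C:7]=[O:1]`, with the nitrogen now on the former vinyl terminus and the ethoxy group sitting on a double bond.

Which bonds have to change? O1-C2 breaks and N6-C4 forms. C2-C5 rises to a double bond, and C5-C4 drops to a single bond. On the other arm, C7-O1 rises to a double bond while N6-C7 drops to a double bond. Count round the atoms O1, C2, C5, C4, N6 and C7 and we have a ring of six atoms at the transition state.

What would one expect from the structures alone? The forecaster reasoned that a cyclic shift of this kind should pass through one transition state with no intermediate, so the path would run in one stage. It reasoned that the ethoxy oxygen on C2 should steady the positive character that would develop there as O1 leaves, so the cleavage at C2 would run ahead of the new bond to nitrogen. The forecaster argued that an energy release should pull the transition state toward the reactant side, while the uneven timing of the two bonds should push it toward the middle. The forecaster concluded that the transition state would be central. For the height of the climb, the forecaster thought that rearrangements of this family should be easy, and that the ethoxy group should ease this one further.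

Now we walk along the path, and two conventions come with us. For the energies, the level is B3LYP-D3(BJ)/def2-SVP in the gas phase and the energies are given in electronic energy, unless something else is named; a barrier is counted from the minimum at the reactant end of the path. For the bonds, by bond order is meant the Wiberg bond order in the IAO basis, by charge the IAO charge.

We stop on the way up and look at the two ends of the ring, the oxygen at C2 and the nitrogen opposite C4: at 25% of the stretch of the path in which the bonds change the electronic energy at B3LYP-D3(BJ)/def2-SVP in the gas phase is 8.0 kcal/mol above the minimum at the reactant end of the path, with N6-C4 at 2.77 Å (bond order 0.07), O1-C2 at 1.99 Å (0.34).

Where does the top lie? We find that the transition state lies at 34% of the stretch of the path in which the bonds change. On the placement, the blind forecast that the transition state would be central does not hold: judged by how far the bond changes have come, the transition state is early.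

How high is it there? The path's own level yields a barrier of 8.3 kcal/mol in electronic energy above the minimum at the reactant end of the path at B3LYP-D3(BJ)/def2-SVP in the gas phase. A single-point energy on the same geometries gives a barrier of 13.0 kcal/mol in electronic energy above the minimum at the reactant end of the path at ωB97M-V/def2-TZVP//B3LYP-D3(BJ)/def2-SVP in the gas phase. The blind forecast of 20.0 kcal/mol for the barrier in electronic energy above the minimum at the reactant end of the path at B3LYP-D3(BJ)/def2-SVP in the gas phase was 11.7 kcal/mol too high.

Do the two bonds move as a pair or in turn? For the leaving oxygen, O1-C2 is half changed at 22% of the stretch of the path in which the bonds change. For the incoming nitrogen, N6-C4 is half changed at 71% of that stretch. Concerning the sequence, the blind forecast that O1-C2 would change before N6-C4 along the path holds: along the path N6-C4 lags behind O1-C2.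

And how many stages are there in all? As to the shape of the profile, the forecast that the path would run in one stage holds: the path has a single stage.

We finish at the product end, eyes again on the same two contacts: at 99% of the stretch of the path in which the bonds change the electronic energy at B3LYP-D3(BJ)/def2-SVP in the gas phase is 17.2 kcal/mol below the minimum at the reactant end of the path, with N6-C4 at 1.53 Å (bond order 0.88), O1-C2 at 2.84 Å (0.01).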